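`C[C:3](=O)[O:8]/[C:7](C)=[C:6](/Br)[C:9](C(F)(F)F)=[O:1]>>C[C:3](=O)[O:1]/[C:9](C(F)(F)F)=[C:6](/Br)[C:7](C)=[O:8]`

`C[C:3](=O)[O:8]/[C:7](C)=[C:6](/C=O)[C:9](C(F)(F)F)=[O:1]>>C[C:3](=O)[O:1]/[C:9](C(F)(F)F)=[C:6](/C=O)[C:7](C)=[O:8]`

As drawn, from left to right, either reaction is a 1,5-shift of an acyl group between the two oxygens of an enol ester of a 1,3-dicarbonyl compound.

What stays the same in both reactions is the carbon frame and the acetyl group that travels. Each starting molecule has a three-carbon chain, C7, C6 and C9, with a methyl group on C7 and a trifluoromethyl group on C9. C7 is double-bonded to C6 and carries O8, and O8 holds the acetyl group through its carbonyl carbon, C3. C9 is a ketone carbon, with O1 as its carbonyl oxygen.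

In the bromo member and the formyl member alike, the new O1-C3 bond forms and the O8-C3 bond breaks. Along the chain, C9-C6 rises to a double bond, C6-C7 drops to a single bond, C7-O8 rises to a double bond and O1-C9 drops to a single bond.

The one change between the two is the group on C6: a bromine atom in the bromo member, a formyl group in the formyl member. C6 is the middle carbon of the chain, next to C7 and C9. It stands two bonds from O1 and two bonds from O8, and it neither makes nor breaks a bond to another atom.

Each product has the acetyl group on O1. C9 carries O1 and the trifluoromethyl group and is double-bonded to C6, and C7 is a ketone carbon with its methyl group and O8 as carbonyl oxygen. The bromine atom or the formyl group stays on C6.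

A gap is called only where it is larger than 1.0 kcal/mol; the energies at both levels rest on the geometries optimised at B3LYP-D3(BJ)/def2-SVP; electronic energy and the gas phase apply to every barrier here; either member's barrier starts from the reactant at its lowest located minimum. At B3LYP-D3(BJ)/def2-SVP the barrier is 13.4 kcal/mol for the bromo member and 9.8 kcal/mol for the formyl member; the gap is 3.6 kcal/mol, and the lower barrier is the formyl member's. The barriers at B3LYP-D3(BJ)/def2-TZVP are 12.6 kcal/mol for the bromo member and 9.4 kcal/mol for the formyl member: the formyl member has the lower barrier, by 3.2 kcal/mol. The bromo member's barrier moves by -0.8 kcal/mol from B3LYP-D3(BJ)/def2-SVP to B3LYP-D3(BJ)/def2-TZVP, the formyl member's by -0.4 kcal/mol: the gap (the formyl member's barrier less the bromo member's) goes from -3.6 kcal/mol to -3.2 kcal/mol and so moves by 0.4 kcal/mol. Across 311 counted pairs of 235 reactions in this class, 0.3 kcal/mol is the median size of a barrier's move and 0.3 kcal/mol that of a gap's; eight of ten gaps move by 0.7 kcal/mol or less; counted over the 175 pairs whose gap is called at B3LYP-D3(BJ)/def2-SVP: the same order at B3LYP-D3(BJ)/def2-TZVP in 144, the other order in none, too close to call in 31; the count takes in this pair too. Should a further pair of this class come up, the estimate of the gap at B3LYP-D3(BJ)/def2-TZVP is the gap at B3LYP-D3(BJ)/def2-SVP, to within 0.7 kcal/mol in eight cases of ten; a single barrier moves no further here than a gap: 0.3 kcal/mol in the median against 0.3 kcal/mol; these numbers are on the change of level alone, not on how true either level is. Here the gap moves by 0.4 kcal/mol, which is within the allowance of 0.7 kcal/mol; the order of the two holds, with the formyl member the lower at B3LYP-D3(BJ)/def2-SVP as at B3LYP-D3(BJ)/def2-TZVP.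

How often such an estimate holds was counted on some computed cases of the class; for further cases it may hold less often.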